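In the reaction `COC(=O)[CH:3]=[N+:1]=[N-:2].C1CC[C:5](=[S:8])C1>>COC(=O)[C@H:3]1[N:1]=[N:2][C:5]2(CCCC2)[S:8]1`, a methyl ester group and one hydrogen sit on C3 of the diazo compound, and C5, the carbon of the thiocarbonyl group, is a member of a cyclopentane ring. The step drawn here, read from left to right, is a 1,3-dipolar cycloaddition of a diazo compound to a thiocarbonyl group. In the diazo compound, N1 stands between C3 and N2 and carries a positive formal charge, while the terminal N2 carries a negative one. The second molecule, `[S:8]=[C:5]1CCCC1`, has S8 joined to C5 by a double bond. The product side holds one molecule, `COC(=O)[C@H:3]1[N:1]=[N:2][C:5]2(CCCC2)[S:8]1`, and it has no formal charges. Two bonds form: C3-S8 joins the carbon of the diazo unit to sulfur, and N2-C5 joins the terminal nitrogen to the thiocarbonyl carbon. C3-N1 drops to a single bond, and S8-C5 drops to a single bond as well. The new ring has five members, namely C3, N1, N2, C5 and S8. C5 becomes a spiro centre, shared by this ring and the cyclopentane ring. C3 becomes a stereocentre, drawn as one configuration. Throughout this class two molecules become one; each reaction energy is the difference between the separate, relaxed molecules of the two sides: what the product side has, less what the reactant side has; a single level serves throughout, B3LYP-D3(BJ)/def2-SVP in the gas phase, for geometries and harmonic frequencies too. This step has an electronic reaction energy of -22.2 kcal/mol; with zero-point energy it stands at -18.6 kcal/mol: a correction of +3.6 kcal/mol. Zero-point energy is what vibrations hold even at absolute zero; two molecules end as one, so free motion has turned into further vibrations, and the product side holds more zero-point energy. Over 22,029 computed steps of every class in which two molecules become one (up to 28 non-hydrogen atoms), +4.5 kcal/mol is the median correction, and from +3.4 kcal/mol to +5.6 kcal/mol lie four in five; so a step of no known class is estimated by its electronic reaction energy plus 4.5 kcal/mol, with 1.1 kcal/mol as the margin. That margin comes from the classes counted, most of them cycloadditions, and holds less often outside them. In this one class 71 steps are counted: median correction +4.0 kcal/mol, four fifths of them between +3.4 kcal/mol and +4.7 kcal/mol; the step told here stands inside that range. The reaction energy with zero-point energy of a further step of this class is estimated by its electronic reaction energy plus 4.0 kcal/mol, the margin being 0.7 kcal/mol (how far that range reaches from its median); such a margin covers the correction alone and says nothing of how accurate either reaction energy is. This step by the coarser rule: -17.7 kcal/mol, against -18.6 kcal/mol from the calculation, a gap of 0.9 kcal/mol, inside that rule's margin of 1.1 kcal/mol. Worked with the class's median, -22.2 kcal/mol plus 4.0 kcal/mol comes to -18.2 kcal/mol, 0.4 kcal/mol from the computed -18.6 kcal/mol, inside the class's margin of 0.7 kcal/mol; on this step the class's rule is the closer of the two.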